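`CC(C)(C)[C@H:3]([CH:2]=[CH2:7])[O:6][C:1]#[N:4]`

Notes to self on this rearrangement. N4-C7 forms and O6-C3 breaks; those are the only two bonds made or lost outright. Along with them, C1-O6 rises to a double bond, C3-C2 rises to a double bond, N4-C1 drops to a double bond, and C2-C7 drops to a single bond. The whole reaction with labels is `CC(C)(C)[C@H:3]([CH:2]=[CH2:7])[O:6][C:1]#[N:4]>>CC(C)(C)/[CH:3]=[CH:2]/[CH2:7][N:4]=[C:1]=[O:6]`.

Reading the reactant `[CH2:7]=[CH:2][C@H:3]([O:6][C:1]#[N:4])C(C)(C)C`: C3 carries the tert-butyl group, the vinyl group made of C2 and C7, and the oxygen O6, which holds the cyano carbon C1 and its nitrogen N4. In the product `CC(C)(C)/[CH:3]=[CH:2]/[CH2:7][N:4]=[C:1]=[O:6]` the nitrogen sits on C7 and the isocyanate group ends in O6. At the saddle point the reacting atoms form a ring of six atoms: C3, C2, C7, N4, C1, O6.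

Open questions for these notes. How high is the barrier at the level that found the geometries? What number does each other level give on those same structures, saddle point and minima alike? How much energy is released across the step?

Convention for everything below: barriers are counted from the reactant at its lowest located minimum; unless something else is named they are given in electronic energy, in the gas phase, at B3LYP-D3(BJ)/def2-SVP. For the climb to the saddle point the calculation gives a barrier in electronic energy above the reactant at its lowest located minimum at B3LYP-D3(BJ)/def2-SVP in the gas phase that comes to 12.9 kcal/mol. The step as a whole has a -29.1 kcal/mol reaction energy in electronic energy between the separate, relaxed molecules of the two sides at B3LYP-D3(BJ)/def2-SVP in the gas phase.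

Now the single points, taken name by name. Same family with the other basis set: in electronic energy in the gas phase, the change from B3LYP-D3(BJ)/def2-SVP to B3LYP-D3(BJ)/def2-TZVP//B3LYP-D3(BJ)/def2-SVP lowers the barrier, counted from the reactant at its lowest located minimum, by 2.2 kcal/mol. The reaction energy there is a -27.8 kcal/mol reaction energy in electronic energy between the separate, relaxed molecules of the two sides at B3LYP-D3(BJ)/def2-TZVP//B3LYP-D3(BJ)/def2-SVP in the gas phase.

Next pair of levels: in electronic energy in the gas phase, the change from B3LYP-D3(BJ)/def2-SVP to M06-2X/6-311+G(d,p)//B3LYP-D3(BJ)/def2-SVP raises the barrier, counted from the reactant at its lowest located minimum, by 6.8 kcal/mol. Its partner: in electronic energy in the gas phase, the change from B3LYP-D3(BJ)/def2-SVP to M06-2X/def2-TZVP//B3LYP-D3(BJ)/def2-SVP raises the barrier, counted from the reactant at its lowest located minimum, by 6.9 kcal/mol.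

Third pair: in electronic energy in the gas phase, the change from B3LYP-D3(BJ)/def2-SVP to ωB97X-D/def2-SVP//B3LYP-D3(BJ)/def2-SVP raises the barrier, counted from the reactant at its lowest located minimum, by 6.5 kcal/mol. And then, in electronic energy in the gas phase, the change from B3LYP-D3(BJ)/def2-SVP to ωB97X-D/def2-TZVP//B3LYP-D3(BJ)/def2-SVP raises the barrier, counted from the reactant at its lowest located minimum, by 4.4 kcal/mol.

For quick reference when I come back to this, all barriers side by side: keeping the structures of the saddle point and of the minima on both sides as B3LYP-D3(BJ)/def2-SVP gave them, the barrier in electronic energy above the reactant at its lowest located minimum in the gas phase is 12.9 kcal/mol at B3LYP-D3(BJ)/def2-SVP, 10.7 kcal/mol at B3LYP-D3(BJ)/def2-TZVP, 19.7 kcal/mol at M06-2X/6-311+G(d,p), 19.8 kcal/mol at M06-2X/def2-TZVP, 19.4 kcal/mol at ωB97X-D/def2-SVP and 17.3 kcal/mol at ωB97X-D/def2-TZVP.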